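I start with the drawing: `C=[C:4]1C[C:5](O)=[CH:6][NH:2]1>>[H]/[N:2]=[CH:6]/[C:5]1(O)C[C:4]1=C`. C4 carries an exocyclic methylene group and is bonded to N2. C5 carries a hydroxyl group and a double bond to C6. C6 bears one hydrogen and joins C5 to N2. N2 bears one hydrogen as well. A ring methylene links C4 and C5. Five atoms make up the ring.

What must change? I read both sides and commit. C5-C4 forms. N2-C4 breaks. N2-C6 rises to a double bond. C5-C6 drops to a single bond. C4 and C5 are already joined through the ring methylene, so the new bond closes a three-membered ring.

Next comes what a blind forecaster made of these structures. The forecaster reasoned that the new three-membered ring and the lost conjugation would make the step strongly uphill. It expected the transition state to resemble the product and to sit late on the path. The forecaster argued that N2-C4 would have to lengthen considerably before C5 could reach C4. It expected the cleavage of N2-C4 to run ahead of the formation of C5-C4. The path should then pass through a stretched region with what the forecaster mistook for an allyl-like fragment at C4, which is in fact a vinylic carbon, before the three-membered ring closes. The forecaster concluded that such a path would run in two stages around its single saddle point. The forecaster judged that a shift of this kind would carry a barrier above those of ordinary pericyclic steps.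

Now I turn to the calculation. Unless something else is named, an energy here is an electronic energy at B3LYP-D3(BJ)/def2-SVP in the gas phase, and a barrier is counted from the minimum at the reactant end of the path. Bond orders are Wiberg bond orders in the IAO basis.

Where does the transition state lie? The transition state lies at 60% of the stretch of the path in which the bonds change. I look at C5-C4 and N2-C4 at that point. At 60% of the stretch of the path in which the bonds change the electronic energy at B3LYP-D3(BJ)/def2-SVP in the gas phase is 81.7 kcal/mol above the minimum at the reactant end of the path, with C5-C4 at 2.13 Å (bond order 0.36), N2-C4 at 2.35 Å (0.31). As for position, the blind forecast that the transition state would be late does not hold: the two forming and breaking bonds have made 56% of their change in bond order at the transition state, on average: by that measure (under 40% early, over 60% late) it is central; where it lies on the way, in per cent of the stretch, is another measure.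

Do the bonds change together or one after the other? The blind forecast that N2-C4 would change before C5-C4 along the path holds: along the path N2-C4 changes before C5-C4. Bond by bond, N2-C4 is half changed at 47% of the stretch of the path in which the bonds change, and C5-C4 is half changed at 68% of that stretch. At the transition state, C5-C4 is less advanced than N2-C4. The blind forecast that the path would run in two stages does not hold: along the path the bonds change in one stage.

How high is the barrier? The calculation gives an 85.0 kcal/mol barrier in electronic energy above the minimum at the reactant end of the path at ωB97M-V/def2-TZVP//B3LYP-D3(BJ)/def2-SVP in the gas phase. Next to it stands an 81.7 kcal/mol barrier in electronic energy above the minimum at the reactant end of the path at B3LYP-D3(BJ)/def2-SVP in the gas phase. The blind forecast of 52.0 kcal/mol for the barrier in electronic energy above the minimum at the reactant end of the path at B3LYP-D3(BJ)/def2-SVP in the gas phase was 29.7 kcal/mol too low.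

I stay with C5-C4 and N2-C4 and go on along the path. At 99% of the stretch of the path in which the bonds change the electronic energy at B3LYP-D3(BJ)/def2-SVP in the gas phase is 53.3 kcal/mol above the minimum at the reactant end of the path, with C5-C4 at 1.67 Å (bond order 0.84), N2-C4 at 2.64 Å (0.03). The point at 99% of that stretch is not the path's end: its energy stands 19.2 kcal/mol above the minimum at the product end of the path. For the whole step I have a reaction energy in electronic energy between the minima at the two ends of the path at B3LYP-D3(BJ)/def2-SVP in the gas phase that comes to 34.1 kcal/mol.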